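Student: I have this step: `COC(=O)[N-:3]/[N+:6](C)=[N:2]/C.[CH2:4]=[CH2:8]>>COC(=O)[N:3]1[N:6](C)[N:2](C)[CH2:4][CH2:8]1`. The step drawn here, read from left to right, is a 1,3-dipolar cycloaddition of an azimine to an alkene. Which bonds have to be made and broken, and what sits at each reacting atom?

Tutor: N2-C4 and N3-C8 are the two new bonds on the product side. No bond is lost outright. N2-N6 drops to a single bond, and C4-C8 drops to a single bond.

Now the molecules. The left side holds two of them. One is the azimine, an open chain of three nitrogens, N3, N6 and N2, with N6 in the middle. N3 bears a formal negative charge and a methoxycarbonyl group. N6 bears a formal positive charge and a methyl group, and it is double-bonded to N2. N2 bears a methyl group of its own. The other molecule is ethene, whose two methylene ends, C4 and C8, are joined by a double bond.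

The right side holds a single molecule, a saturated ring of five atoms that runs N3, N6, N2, C4, C8. Each of the three ring nitrogens has three single bonds and no formal charge.

The comparison is of electronic energies in the gas phase; both levels are run on one set of geometries, from B3LYP-D3(BJ)/def2-SVP; each reaction energy is taken between the separate, relaxed molecules of the two sides. The reaction energy of this step is -41.1 kcal/mol at B3LYP/def2-SVP, -47.7 kcal/mol at B3LYP-D3(BJ)/def2-SVP: the reaction energy shifts by -6.6 kcal/mol. Over 232 counted steps of this class, the shift has its median at -9.4 kcal/mol; -10.9 kcal/mol to -7.8 kcal/mol holds eight of ten; this step is among those counted and lies over that span. For a further step of this class, the estimate of the reaction energy at B3LYP-D3(BJ)/def2-SVP is the value at B3LYP/def2-SVP less 9.4 kcal/mol; the margin is 1.6 kcal/mol, as far as that span reaches from the median; such a margin covers the move from one level to the other and says nothing of the error left at the second. This step by the rule: -41.1 kcal/mol less 9.4 kcal/mol comes to -50.5 kcal/mol; the calculation at B3LYP-D3(BJ)/def2-SVP has -47.7 kcal/mol; 2.8 kcal/mol apart, outside the margin.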